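`COc1ccc([C:8](=[O:5])/[CH:1]=[CH:4]\[O:2][C:3](C)=O)cc1>>COc1ccc(/[C:8]([O:5][C:3](C)=O)=[CH:1]/[CH:4]=[O:2])cc1`

`C[C:3](=O)[O:2]/[CH:4]=[CH:1]\[C:8](c1ccccn1)=[O:5]>>C[C:3](=O)[O:5]/[C:8](c1ccccn1)=[CH:1]\[CH:4]=[O:2]`

The two reactions drawn here belong to one class: read from left to right, each is a 1,5-shift of an acyl group between the two oxygens of an enol ester of a 1,3-dicarbonyl compound.

Swap one group on C8 and one starting material becomes the other. The 4-methoxyphenyl member carries a benzene ring with a methoxy group para to the ring carbon bonded to C8, and the 2-pyridyl member carries a pyridine ring joined to C8 through the carbon next to its nitrogen. The rest of the two molecules is identical. Each is a ketone, with O5 double-bonded to C8. C8 is joined to C1, C1 is double-bonded to C4, and C4 carries O2, the oxygen of an acetate ester whose acyl carbon is C3. The ketone and the enol acetate oxygen therefore sit at the two ends of a two-carbon alkene.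

The bond changes are alike in both members. O5-C3 forms and O2-C3 breaks, which hands the acetyl group from one oxygen to the other. In the same step, C8-C1 rises to a double bond, C4-O2 rises to a double bond, O5-C8 drops to a single bond and C1-C4 drops to a single bond.

The changed group sits on C8, an atom that neither gains nor loses a bond to any neighbour; only its bond orders to O5 and C1 change. O5, directly bonded to C8, is the oxygen that gains C3. Each product is an aldehyde at C4, with O2 as its carbonyl oxygen, and an enol acetate at C8, with the acetyl group now on O5.

A barrier means, for both members, the height above the reactant at its lowest located minimum; two barriers that lie 1.0 kcal/mol or less apart count as too close to call; the kind of energy and the medium stay the same throughout: electronic energy, in the gas phase; each structure is the one optimised at B3LYP-D3(BJ)/def2-SVP, whatever the level of its energy.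

At B3LYP-D3(BJ)/def2-SVP one finds a barrier of 12.8 kcal/mol for the 4-methoxyphenyl member and of 14.4 kcal/mol for the 2-pyridyl member; between the two lies a gap of 1.6 kcal/mol, the 4-methoxyphenyl member being the lower.

The 4-methoxyphenyl member comes to a barrier of 13.8 kcal/mol at B3LYP-D3(BJ)/def2-TZVP, the 2-pyridyl member to one of 15.1 kcal/mol: the 4-methoxyphenyl member has the lower barrier, by 1.3 kcal/mol.

The barriers move by +1.0 kcal/mol for the 4-methoxyphenyl member and by +0.7 kcal/mol for the 2-pyridyl member between B3LYP-D3(BJ)/def2-SVP and B3LYP-D3(BJ)/def2-TZVP; taken as the 2-pyridyl member's barrier less the 4-methoxyphenyl member's, the gap is +1.6 kcal/mol at B3LYP-D3(BJ)/def2-SVP and +1.3 kcal/mol at B3LYP-D3(BJ)/def2-TZVP, a move of 0.3 kcal/mol.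

Over 311 counted pairs, made of 235 reactions of this class, 0.3 kcal/mol is the median size of a barrier's move and 0.3 kcal/mol that of a gap's; eight of ten gaps move by 0.7 kcal/mol or less; counted over the 175 pairs whose gap is called at B3LYP-D3(BJ)/def2-SVP: the same order at B3LYP-D3(BJ)/def2-TZVP in 144, the other order in none, too close to call in 31; this pair is among those counted.

Turning to a further pair of the class, carry the gap over from B3LYP-D3(BJ)/def2-SVP to B3LYP-D3(BJ)/def2-TZVP unchanged and allow 0.7 kcal/mol, which covers eight cases of ten; a barrier's own median move, 0.3 kcal/mol, does not exceed a gap's 0.3 kcal/mol; none of these numbers says how accurate either level is.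

The gap of this pair moves by 0.3 kcal/mol, which lies within the 0.7 kcal/mol that covers eight cases of ten; and the order stands: the lower barrier is the 4-methoxyphenyl member's at B3LYP-D3(BJ)/def2-SVP and at B3LYP-D3(BJ)/def2-TZVP.

How often such an estimate holds was counted on some computed cases of the class; for further cases it may hold less often.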